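In `CO/[CH:5]=[CH:1]/[CH2:3][SiH3:9]>>CO[C@H:5]([CH:1]=[CH2:3])[SiH3:9]`, a silyl group sits on the methylene carbon C3 and a methoxy group sits on the alkene carbon C5, with C1 standing between these two carbons. The step drawn here, read from left to right, is a 1,3-silyl shift of an allylsilane.

The reactant is an open-chain enol ether. Its oxygen carries a methyl group and is bonded directly to C5, and C5 is joined by a double bond to C1. Each of these two alkene carbons bears one hydrogen, and the methoxy group and the C3 methylene are drawn trans across the double bond. C3 bears two hydrogens and is bonded to C1 on one side and to Si9 on the other. Si9 bears three hydrogens, and its one bond to carbon is the bond to C3. The carbons C3, C1 and C5 form an unbranched chain of three atoms, with the silyl group on one end and the methoxy group on the other.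

Four bonds change in this step. The Si9-C3 bond breaks and the Si9-C5 bond forms. C3-C1 rises to a double bond, and C1-C5 drops to a single bond. The oxygen stays bonded to C5 and every hydrogen stays on its atom.

New in the product are the bond from silicon to C5 and the terminal double bond between C1 and C3. C5 now bears the silyl group, the methoxy group, one hydrogen and the vinyl group; it is a stereocentre, drawn as one enantiomer.

Geometries from B3LYP-D3(BJ)/def2-SVP; on them electronic energies in the gas phase, barriers from the reactant at its lowest located minimum. From M06-2X/def2-TZVP to ωB97M-V/def2-TZVP this step's barrier goes from 54.1 kcal/mol to 55.5 kcal/mol: by +1.4 kcal/mol. The 34 steps of its class computed alike show +1.5 kcal/mol in the median for that change, eight of ten between +1.1 kcal/mol and +1.9 kcal/mol: this step lies inside that span. What to allow for on a next step of this class computed alike: 0.4 kcal/mol around the barrier at M06-2X/def2-TZVP with the class's median added, as in eight of ten or more of these steps. Held against this step: the sum, 55.6 kcal/mol, lies 0.1 kcal/mol from the barrier at ωB97M-V/def2-TZVP, 55.5 kcal/mol: inside the allowance.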